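The open chain of `O=[C:9]=[CH:8]/[CH:3]=[C:1](/c1cccnc1)[CH:7]=[CH2:4]` ends on one side in a ketene unit, with C9 bonded to oxygen and to C8, and on the other in a methylene end, C4. A pyridine ring sits on C1, which stands between C3 and C7; C9 and C4 themselves carry no substituent beyond the oxygen on C9 and the two hydrogens on C4. The step as drawn is `O=[C:9]=[CH:8]/[CH:3]=[C:1](/c1cccnc1)[CH:7]=[CH2:4]>>O=[C:9]1[CH2:4][CH:7]=[C:1](c2cccnc2)[CH:3]=[CH:8]1`.

The step drawn here, read from left to right, is a six-electron ring closure of a dienylketene to a cyclohexa-2,4-dienone.

The product holds a six-membered ring with a ketone in it. One bond forms, C9-C4. C8-C3 and C1-C7 each rise to a double bond, while C9-C8, C3-C1 and C7-C4 each drop to a single bond. How far has the new bond come at the transition state, and how do the other five bonds stand there? Where does that point lie between the two ends of the path? What charges do the two atoms of the new bond carry?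

Bond orders are Wiberg bond orders in the IAO basis and charges are IAO charges. The reactant has C9 with a charge of 0.45 e at the reactant end of the path and C4 with a charge of -0.28 e. Next come C9 with a charge of 0.40 e at the transition state and C4 with a charge of -0.32 e.

Turning to the new bond, the optimised structure has a C9-C4 distance of 2.20 Å, set against a C9-C4 distance of 1.53 Å at the product end of the path. The same saddle point has a C9-C4 bond order of 0.28 at the transition state. C9-C4 stands at 28% of its change in bond order. The two bonds bound for double bonds show a C8-C3 bond order of 1.31 and a C1-C7 bond order of 1.22. The three bonds bound for single bonds show a C9-C8 bond order of 1.44, a C3-C1 bond order of 1.48 and a C7-C4 bond order of 1.61. In the calculation, the transition state is early, and along the path the bonds change in one stage.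

How high is the climb, and where does the step end? For the energies, unless something else is named, an energy here is an electronic energy at B3LYP-D3(BJ)/def2-SVP in the gas phase, and a barrier is counted from the minimum at the reactant end of the path. The calculation finds a barrier in electronic energy above the minimum at the reactant end of the path at B3LYP-D3(BJ)/def2-SVP in the gas phase that comes to 6.9 kcal/mol. The step closes with a reaction energy in electronic energy between the minima at the two ends of the path at B3LYP-D3(BJ)/def2-SVP in the gas phase that comes to -27.9 kcal/mol.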